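In `C/[CH:1]=[N+:4](/C)[O-:3].CC(C)[C:7]#[C:9]C>>CC(C)[C:7]1=[C:9](C)[O:3][N:4](C)[C@H:1]1C`, two bonds have to be made, C1-C7 and O3-C9, and none is drawn as broken outright. C1-N4 drops to a single bond, and C7-C9 drops to a double bond. C1 carries a methyl group and a hydrogen, N4 a methyl group, C7 an isopropyl group and C9 a methyl group. The product holds a five-membered ring of C1, C7, C9, O3 and N4. As drawn, from left to right, this step is a 1,3-dipolar cycloaddition of a nitrone to an alkyne.

The saddle point and the minima on both sides were optimised at B3LYP-D3(BJ)/def2-SVP in the gas phase, and at the saddle point the reacting atoms form a ring of five atoms. Every other level in this discussion is a single point on those geometries. What height does the saddle point take at each of these levels? What reaction energy goes with it? How far does each level stand from the level of the optimisation?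

Energies are given in electronic energy at B3LYP-D3(BJ)/def2-SVP in the gas phase and a barrier is counted from the separated molecules, unless something else is named. The calculation finds a barrier that comes to 10.8 kcal/mol in electronic energy above the separated molecules at B3LYP-D3(BJ)/def2-SVP in the gas phase. The step comes with a -46.1 kcal/mol reaction energy in electronic energy between the separate, relaxed molecules of the two sides at B3LYP-D3(BJ)/def2-SVP in the gas phase.

Take now B3LYP-D3(BJ)/def2-TZVP, which keeps the functional of the optimisation and changes the basis set. On the same structures the step shows a barrier that comes to 16.0 kcal/mol in electronic energy above the separated molecules at B3LYP-D3(BJ)/def2-TZVP//B3LYP-D3(BJ)/def2-SVP in the gas phase. Its two sides are separated by a -38.3 kcal/mol reaction energy in electronic energy between the separate, relaxed molecules of the two sides at B3LYP-D3(BJ)/def2-TZVP//B3LYP-D3(BJ)/def2-SVP in the gas phase. With B3LYP-D3(BJ)/def2-SVP as the reference, B3LYP-D3(BJ)/def2-TZVP//B3LYP-D3(BJ)/def2-SVP gives a barrier, counted from the separated molecules, that is 5.2 kcal/mol higher, in electronic energy in the gas phase.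

Next comes the single point at B3LYP/6-31G(d). This single point returns a barrier that comes to 19.4 kcal/mol in electronic energy above the separated molecules at B3LYP/6-31G(d)//B3LYP-D3(BJ)/def2-SVP in the gas phase. Beside it stands a -38.6 kcal/mol reaction energy in electronic energy between the separate, relaxed molecules of the two sides at B3LYP/6-31G(d)//B3LYP-D3(BJ)/def2-SVP in the gas phase. With B3LYP-D3(BJ)/def2-SVP as the reference, B3LYP/6-31G(d)//B3LYP-D3(BJ)/def2-SVP gives a barrier, counted from the separated molecules, that is 8.6 kcal/mol higher, in electronic energy in the gas phase.

Two levels with other functionals remain. M06-2X/def2-TZVP uses the same basis set as B3LYP-D3(BJ)/def2-TZVP. For the saddle point the computed value is a barrier that comes to 17.7 kcal/mol in electronic energy above the separated molecules at M06-2X/def2-TZVP//B3LYP-D3(BJ)/def2-SVP in the gas phase. The two sides of the step then show a -43.6 kcal/mol reaction energy in electronic energy between the separate, relaxed molecules of the two sides at M06-2X/def2-TZVP//B3LYP-D3(BJ)/def2-SVP in the gas phase. With B3LYP-D3(BJ)/def2-SVP as the reference, M06-2X/def2-TZVP//B3LYP-D3(BJ)/def2-SVP gives a barrier, counted from the separated molecules, that is 6.9 kcal/mol higher, in electronic energy in the gas phase.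

ωB97X-D/def2-SVP uses the basis set of B3LYP-D3(BJ)/def2-SVP. The saddle point there stands at a barrier that comes to 13.5 kcal/mol in electronic energy above the separated molecules at ωB97X-D/def2-SVP//B3LYP-D3(BJ)/def2-SVP in the gas phase. The step carries a -51.8 kcal/mol reaction energy in electronic energy between the separate, relaxed molecules of the two sides at ωB97X-D/def2-SVP//B3LYP-D3(BJ)/def2-SVP in the gas phase. With B3LYP-D3(BJ)/def2-SVP as the reference, ωB97X-D/def2-SVP//B3LYP-D3(BJ)/def2-SVP gives a barrier, counted from the separated molecules, that is 2.7 kcal/mol higher, in electronic energy in the gas phase.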